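Look at what the forecaster had in front of it: the structures, the bonds that change, the level and the medium. It had no number of the calculation. You get the same drawing: `O=C1CC[C@@]23CC[C@H]([C@]([C@@H](C[C@]([C@@H](O)[C@@H]2C)(C=C)C)OC(=O)CN(C(=S)NC2CCCCC2)[C:3]([O:1][C:9]([CH3:5])(C)C)=[O:7])(C)[C@@H]31)C>>O=C(O[C@H]1[C@]2([C@H]3[C@@]([C@H]([C@@H]([C@@](C)(C1)C=C)O)C)(CC[C@H]2C)CCC3=O)C)CN(C(NC1CCCCC1)=S)[C:3](=[O:1])[OH:7].C[C:9](C)=[CH2:5]`

The drawing shows a loss of isobutene from a tert-butyl carbamate.

What can you read off the drawing? In the reactant C9, the tert-butyl carbon, is bonded to O1, and C3 carries O1, O7 and a nitrogen that also bears a thiocarbonyl group. H5 belongs to the methyl carbon C5. Two bonds break, O1-C9 and C5-H5, and one forms, O7-H5. On the right of the arrow C3-O7 becomes single, C3-O1 rises to a double bond, and C9-C5 becomes a double bond in isobutene. The ring system and its vinyl group look the same on both sides.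

So how would you reason from there, with no numbers at all? The forecaster reasoned that the tertiary carbon C9 can carry much positive charge. It expected heterolysis of O1-C9 to run well in front of the proton transfer. The forecaster pictured a transition state like a tight ion pair, with a tert-butyl cation-like fragment bound to a carboxylate-like group. The forecaster expected O1-C9 to be greatly stretched there. C5-H5 should be only moderately elongated, because a strongly basic carbonyl oxygen should take up a proton from a cation-activated methyl group at a fairly early stage of that transfer.

And the barrier? The forecaster reasoned that the thiocarbonyl group competes for the nitrogen's lone pair. That competition should make the departing carbamate a better leaving group and should stabilize the developing negative charge. It should also slightly reduce the basicity of O7. The forecaster judged the net effect to be a modest lowering of the barrier against simple tert-butyl esters and carbamates.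

Now turn to the calculation, and take the geometry before any energy. Start with the bond at C9: the optimised structures put O1-C9 at 1.47 Å at the path's start and O1-C9 at 2.33 Å at the transition state. The forecast of 2.35 Å for O1-C9 is 0.02 Å longer than the calculated value.

What about the methyl carbon? Here you find C5-H5 of length 1.09 Å at the start of the path and C5-H5 at 1.25 Å at the saddle point. The forecast of 1.27 Å for C5-H5 is 0.02 Å longer than the calculated value.

And the bond that forms? The computed structures have an O7-H5 distance of 1.43 Å at the transition state and O7-H5 at 0.98 Å at the end of the path.

How far have the bonds changed at the saddle point? Wiberg bond orders come from GFN2-xTB. Around H5 you find a bond order of 0.26 for O7-H5 in the transition state and a bond order of 0.54 for C5-H5. At C9 you find a bond order of 0.12 for O1-C9 and a bond order of 1.38 for C9-C5. The two carbon-oxygen bonds at C3 show a bond order of 1.32 for C3-O7 and a bond order of 1.51 for C3-O1.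

That leaves the energies. Both energies and geometries were produced by OrbMol v2, a neural network potential. The potential mimics ωB97M-V with def2-TZVPD. Each electronic energy includes a correction from a small network trained on like steps at the potential's target DFT level. The scale is gas-phase electronic energy, from the reactant-side minimum. What does the whole step come to? The calculation arrives at a 14.7 kcal/mol reaction energy, between the minima at either end, the products lying together as one complex. And how high is the saddle point? Here you have a barrier that comes to 39.0 kcal/mol. The blind forecast of 37.0 kcal/mol for the barrier lies 2.0 kcal/mol under the calculated value. One initial conformer underlies the barrier. The electronic energies contain no zero-point energy, while a hydrogen moves in this step. A hydrogen bond that is not drawn joins a hydrogen on nitrogen to O7 at all three points.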